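`N[C:5](O)=[O:6].[H]/[N:3]=[C:8](/C)N`

Notes to self, groups first: in carbamic acid C5 is the carbonyl carbon, double-bonded to O6 and carrying an amino group and a hydroxyl group; in acetamidine C8 is double-bonded to N3 and carries a methyl group and an amino group, and N3 bears one hydrogen: `N[C:5](O)=[O:6].[H]/[N:3]=[C:8](/C)N>>C[C:8]1(N)[O:6][C:5](N)(O)[NH:3]1`. What changes in this step is this: a carbon-nitrogen bond forms, a carbon-oxygen bond forms, a carbon-nitrogen double bond becomes a single bond and a carbon-oxygen double bond becomes a single bond; the class of this step holds steps that start from two molecules, taken from a public data set and computed anew, that share one pattern of such changes with it. Membership goes by the changing bonds and by which of them share an atom, not by what else the molecules bear; the largest member has 9 non-hydrogen atoms.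

Each molecule brings one double bond to the step: C5-O6 in the acid and C8-N3 in the amidine. The pairing is crosswise, nitrogen of the amidine to carbon of the acid, oxygen of the acid to carbon of the amidine. N3-C5 forms, and C8-O6 forms. C5-O6 drops to a single bond, and C8-N3 drops to a single bond. That makes two new bonds, and nothing breaks outright as drawn. At the saddle point N3, C5, O6 and C8 make up a ring of four atoms. New in the product is a ring in which O6 and N3 each link C5 to C8. C5 now bears its amino group, its hydroxyl group, O6 and N3, all through single bonds. C8 now bears its methyl group, its amino group, O6 and N3. N3 now bears C5, C8 and its hydrogen.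

Both barriers are electronic energies in the gas phase, counted from the separated molecules, on geometries from B3LYP-D3(BJ)/def2-SVP. From B3LYP/def2-SVP to B3LYP-D3(BJ)/def2-SVP this step's barrier goes from 44.1 kcal/mol to 38.8 kcal/mol: by -5.3 kcal/mol. Of its class 88 steps are computed alike: for them that move has a median of -4.7 kcal/mol, and eight of ten lie between -5.9 kcal/mol and -3.9 kcal/mol: this step lies inside that span. For a next step computed alike expect the barrier at B3LYP-D3(BJ)/def2-SVP within 1.2 kcal/mol of its barrier at B3LYP/def2-SVP plus the class's median: of the steps counted, eight of ten or more bear that out. This step itself: 44.1 kcal/mol at B3LYP/def2-SVP against 38.8 kcal/mol at B3LYP-D3(BJ)/def2-SVP, 5.3 kcal/mol apart; with the median added 39.4 kcal/mol, 0.6 kcal/mol apart: within the allowance. The 88 steps counted include this step.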